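The groups at the reacting atoms can be read straight off the drawing: `[H]/[N:1]=[CH:3]/[CH:7]=[CH:6]/O.C=[CH:4]C>>C=[C:4](C)[CH:6](O)/[CH:7]=[CH:3]\[NH2:1]`. A class here gathers steps in which the same bonds change; in this step a carbon-carbon bond forms, a hydrogen-nitrogen bond forms, a carbon-hydrogen bond breaks, a carbon-carbon single bond becomes a double bond, a carbon-carbon double bond becomes a single bond and a carbon-nitrogen double bond becomes a single bond; its fellow members are steps that start from two molecules, from a public data set, recomputed here. In the steps of one class the same bonds change and the same ones share an atom; the members have at most 9 non-hydrogen atoms.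

The imine `[H]/[N:1]=[CH:3]/[CH:7]=[CH:6]/O` is an open chain running N1, C3, C7, C6. N1 carries one hydrogen and is double-bonded to C3, a single bond joins C3 to C7, and C7 is double-bonded to C6. C3, C7 and C6 each carry one hydrogen, and C6 also carries a hydroxyl group. In propene, `C=[CH:4]C`, C4 is the middle carbon: it carries a methyl group and the hydrogen H4, and it is double-bonded to a methylene end. C6-C4 forms and joins the two molecules. The C4-H4 bond breaks, and N1-H4 forms, which puts H4 on the nitrogen. N1-C3 drops to a single bond, C7-C3 rises to a double bond, and C6-C7 drops to a single bond. At the saddle point the reacting atoms form a ring of six atoms. New in the product, `C=[C:4](C)[CH:6](O)/[CH:7]=[CH:3]\[NH2:1]`, is the link from C4 to C6, which now bears the hydroxyl group and one hydrogen, and an amino group at N1 on a carbon-carbon double bond.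

Geometries from B3LYP-D3(BJ)/def2-SVP; on them electronic energies in the gas phase, barriers from the separated molecules. From B3LYP/def2-SVP to B3LYP-D3(BJ)/def2-SVP this step's barrier goes from 39.2 kcal/mol to 31.7 kcal/mol: by -7.5 kcal/mol. That move has a median of -6.1 kcal/mol in its class (51 steps computed alike) and runs from -7.5 kcal/mol to -5.0 kcal/mol in eight of ten: this step lies at the lower edge of that span. What carries over to a next step computed alike is the barrier at B3LYP/def2-SVP plus the class's median, with an allowance of 1.4 kcal/mol, as an estimate of the barrier at B3LYP-D3(BJ)/def2-SVP: eight of ten or more of the counted steps lay inside. On this step itself the barrier at B3LYP/def2-SVP lies 7.5 kcal/mol from the one at B3LYP-D3(BJ)/def2-SVP; the median added brings it to 33.1 kcal/mol, 1.4 kcal/mol away: within the allowance. This step belongs to the 51 steps counted.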